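Dear colleague, how high is the barrier for this copper step? Let us start from the drawing, which holds an aryl iodide with a benzoxazole thioether tail and a copper complex with a lactam ring on the metal.

`c1ccc2oc(SCc3ccc[c:4]([I:3])c3)nc2c1.[Cu:2]<-1(<-[n]2ccccc2-c2cccc[n]12)[N:1]1CCCC1=O>>[Cu:2]<-1([I:3])([N:1]2CCCC2=O)([c:4]2cc(CSc3oc4c(cccc4)n3)ccc2)<-[n]2c(cccc2)-c2cccc[n]21`

The origin of the energies and structures is a neural network potential, OrbMol v2. I went through the drawing atom by atom before turning to any energy. In kind, the step is an oxidative addition of an aryl halide to a neutral copper complex. On the aryl ring, C4 carries I3, and another ring carbon carries a methylene group. That methylene group is bonded to a sulfur, and the sulfur is bonded to the carbon between the oxygen and the nitrogen of the benzoxazole. In the starting complex Cu2 holds bipyridine and a deprotonated pyrrolidinone. N1 is the lactam nitrogen, bonded to the carbonyl carbon of its ring. The bipyridine nitrogens each lend electrons to Cu2. As the drawing has it, Cu2-C4 and Cu2-I3 form while C4-I3 breaks. The sulfur, the methylene group and the benzoxazole keep their bonds from start to end, and the lactam and the bipyridine stay on Cu2.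

The drawing leaves some questions open. Do the partners begin as separate molecules or as a pair? The two molecules form a single complex at the start. Does Cu2 already hold the aryl halide before the climb? At the start the aryl halide lies beside the complex and is not bound to Cu2, so the barrier holds its whole approach. Which spin state applies? The complex was taken as a singlet throughout.

Now the shape, beginning with the bond that breaks. At the start C4-I3 is 2.09 Å, at the transition state 2.40 Å, at the end 3.05 Å. The bonds that form come next: at the saddle point Cu2-C4 is 2.08 Å, at the end 1.90 Å, and Cu2-I3 moves from 2.52 Å at the saddle to 2.48 Å at the end. The lactam stays bonded through the step. Cu2-N1 passes from 1.97 Å in the transition structure to 1.90 Å at the end. The angles at the metal complete the picture. The angle C4-Cu2-I3 goes from 62° in the transition state to 87° at the end, and the angle N1-Cu2-C4 is 92° in the transition state and 83° at the end.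

Now the energies. OrbMol v2 imitates ωB97M-V/def2-TZVPD, and a small network taught at this level on like steps corrected the electronic energies. Does zero-point energy enter the count? Zero-point energy is left out of the electronic energies. Energies are gas-phase electronic energy, counted from the first minimum. That brings us back to the opening question: the step takes a climb of 23.2 kcal/mol to the saddle point. The barrier is counted from one arrangement and conformer of the partners, and a lower one is not ruled out. The second minimum sits 18.4 kcal/mol above the first. The profile also holds an activation barrier of 4.8 kcal/mol for the way back. The earlier and later steps of the cycle were not computed. Copper holds one nitrogen of the chelating ligand only loosely at the end of this step.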